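Before any energy, the drawing has to be read: `COC(C[N+:9]([B-:1](F)(F)[CH2:4][CH:3]=[CH2:8])=[CH2:7])OC>>COC(C[N:9]([B:1](F)F)[CH2:7][CH2:8][CH:3]=[CH2:4])OC`. On the left, B1 carries two fluorines and an allyl chain bound through C4; C3 and C8 complete that chain, with the double bond between them. B1 is also bonded to N9, and the two bear opposite formal charges, minus on boron and plus on nitrogen. N9 holds a side chain with two methoxy groups on one carbon, and it is doubly bonded to the methylene carbon C7. On the way to the right, C8-C7 forms and C4-B1 breaks. C3-C4 rises to a double bond, while C8-C3 drops to a single bond, and N9-C7 drops to a single bond as well.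

As drawn, from left to right, this step is a transfer of the allyl group from boron to the imine carbon within the adduct of an allylborane with an imine, over a ring of six, giving an aminoborane. The ring of six at the saddle point is a chair.

All of that is bookkeeping. A sceptic wants to know what is meant when someone speaks of "the barrier" of this step. Is there one number? Counted from what, and in which kind of energy? How far does it move when the kind of energy or the level changes?

Unless something else is named, barriers are counted from the reactant at its lowest located minimum and given in electronic energy, in the gas phase, at ωB97M-V/def2-TZVP//B3LYP-D3(BJ)/def2-SVP. Under that convention the calculation finds a 9.0 kcal/mol barrier at ωB97M-V/def2-TZVP//B3LYP-D3(BJ)/def2-SVP in the gas phase, in electronic energy, above the reactant at its lowest located minimum.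

What happens once zero-point energy enters? The step then has a 9.5 kcal/mol barrier at ωB97M-V/def2-TZVP//B3LYP-D3(BJ)/def2-SVP in the gas phase, in electronic energy with zero-point energy, above the reactant at its lowest located minimum. And in enthalpy? Here the saddle point comes with an 8.6 kcal/mol barrier at ωB97M-V/def2-TZVP//B3LYP-D3(BJ)/def2-SVP in the gas phase, in enthalpy, above the reactant at its lowest located minimum. What of free energy, taken harmonically? The computed value is a 10.9 kcal/mol barrier at ωB97M-V/def2-TZVP//B3LYP-D3(BJ)/def2-SVP in the gas phase, in free energy (harmonic, 1 atm), above the reactant at its lowest located minimum. What about the level of the geometries themselves? Going from electronic energy to free energy (harmonic, 1 atm) at B3LYP-D3(BJ)/def2-SVP in the gas phase raises the barrier, counted from the reactant at its lowest located minimum, by 1.9 kcal/mol. Is the harmonic treatment of low modes beyond question? With low modes after Grimme, the step has a 10.5 kcal/mol barrier at ωB97M-V/def2-TZVP//B3LYP-D3(BJ)/def2-SVP in the gas phase, in free energy (low modes after Grimme, 1 atm), above the reactant at its lowest located minimum.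

One choice is still open, the standard state. A standard state names the reference concentration to which the free energy of a dissolved species is referred. On that footing the harmonic treatment brings a 10.9 kcal/mol barrier at ωB97M-V/def2-TZVP//B3LYP-D3(BJ)/def2-SVP in the gas phase, in free energy (harmonic, 1 M), above the reactant at its lowest located minimum, and the low modes after Grimme bring a 10.5 kcal/mol barrier at ωB97M-V/def2-TZVP//B3LYP-D3(BJ)/def2-SVP in the gas phase, in free energy (low modes after Grimme, 1 M), above the reactant at its lowest located minimum.

The level of theory remains to be checked. What do other levels make of the same structures? On the geometries optimised at B3LYP-D3(BJ)/def2-SVP, the saddle point's and those of the minima on both sides, the barrier in electronic energy above the reactant at its lowest located minimum in the gas phase comes to 5.6 kcal/mol at B3LYP-D3(BJ)/def2-SVP, 6.7 kcal/mol at B3LYP/6-31G(d), 8.0 kcal/mol at M06-2X/6-311+G(d,p) and 9.0 kcal/mol at ωB97M-V/def2-TZVP. With B3LYP-D3(BJ)/def2-SVP as the reference, B3LYP/6-31G(d)//B3LYP-D3(BJ)/def2-SVP gives a barrier, counted from the reactant at its lowest located minimum, that is 1.1 kcal/mol higher, in electronic energy in the gas phase. Next, with B3LYP-D3(BJ)/def2-SVP as the reference, M06-2X/6-311+G(d,p)//B3LYP-D3(BJ)/def2-SVP gives a barrier, counted from the reactant at its lowest located minimum, that is 2.4 kcal/mol higher, in electronic energy in the gas phase.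

One question is left: where does the step lead? The path ends with a reaction energy of -23.2 kcal/mol at B3LYP-D3(BJ)/def2-SVP in the gas phase, in electronic energy, between the minima at the two ends of the path. The step also shows a reaction energy of -23.8 kcal/mol at ωB97M-V/def2-TZVP//B3LYP-D3(BJ)/def2-SVP in the gas phase, in electronic energy, between the minima at the two ends of the path.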